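How high is the barrier of the step `C1N(CCC[C@H]1CNc1nc(Nc2cc(-n3c[c:8](cn3)[Cl:4])ccc2)ncc1F)C.C[S-:3]>>n1c(Nc2cc(ccc2)-n2nc[c:8]([S:3]C)c2)ncc(c1NC[C@@H]1CCCN(C1)C)F.[Cl-:4]`, and which of its possible numbers is meant by that word?

C8-S3 forms and C8-Cl4 breaks. C8 is a ring carbon that bears Cl4, and S3 is the negatively charged sulfur of the methanethiolate, which carries one methyl group. The substrate holds a five-membered ring with two adjacent nitrogen atoms. One of these nitrogens joins that ring to a benzene ring, and an amine nitrogen links the benzene ring to a six-membered ring with two nitrogen atoms and one fluorine. The negative charge stands on S3 in the reactants and on Cl4 in the products. The drawing shows an attack of an anionic nucleophile at a halogen-bearing aromatic carbon.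

How high does the saddle point of this step stand? Does its height stay the same when the kind of energy changes? And from where is it counted when two partners meet?

For all that comes next, energies are gas-phase electronic energy, counted from the separate molecules, unless noted. Energies and coordinates stem from OrbMol v2, which is a neural network potential.

The bare electronic energy comes first. The step faces a barrier of 8.7 kcal/mol above the separated molecules, in electronic energy. The barrier belongs to one initial conformer.

The same saddle point carries a barrier of 19.7 kcal/mol above the separate molecules, in free energy (Grimme's treatment of low modes, 298 K, 1 atm). Set against the opening figure, the barrier from the isolated molecules climbs by 11.0 kcal/mol as free energy takes the place of electronic energy. The treatment of low modes after Grimme gives each vibration an entropy between that of a harmonic oscillator and that of a free rotor, nearer the rotor the softer the vibration, while zero-point energy and enthalpy stay harmonic.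

What happens to the height when the two partners are counted as a bound pair? The saddle point then shows a barrier of 18.5 kcal/mol above the two partners' complex, in electronic energy. From the two partners' complex the electronic barrier is 9.8 kcal/mol higher than from the isolated molecules. Beside it stands a barrier of 19.8 kcal/mol above the complex of the two partners, in free energy.

Where does the step lead? On the product side, S3 is bonded to C8 and the chloride anion stands apart. This step has a reaction energy that comes to -53.1 kcal/mol from start to end of the path, the products lying together as one complex (a count from the complex of the reactants, not from the separate molecules), in electronic energy. The potential stands in for ωB97M-V/def2-TZVPD. A shift fitted to DFT on steps of this kind lowered the energy of the saddle point by three tenths of a kcal/mol.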